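`C[CH:3]([CH:8]=[O:6])[NH:2]O.C[OH:9]`

Look at the ring of six reacting atoms at the saddle point: N2, C3, O9, H9, O6 and C8. You start from `C[CH:3]([CH:8]=[O:6])[NH:2]O` and methanol, `C[OH:9]`, and you end at `C[O:9][CH:3](C)[CH:8]([OH:6])[NH:2]O`.

What has to happen? Read it off the structures. In the aldehyde, N2 is bonded to C3, and C3 carries the formyl carbon C8. In the product, N2 is bonded to C8. That means C3-N2 breaks and C8-N2 forms. What fills the place left open on C3? The methanol oxygen: C3-O9 forms. Methanol gives up its hydrogen on the way, O9-H9 breaks, and the carbonyl oxygen takes it, O6-H9 forms. The double bond C8-O6 drops to a single bond. Three bonds form and two break in the same step.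

Now to the energies, and you need a convention for them: unless something else is named, an energy here is an electronic energy at B3LYP-D3(BJ)/def2-SVP in the gas phase, and a barrier is counted from the separated molecules. The saddle point and the minima on both sides were optimised at B3LYP-D3(BJ)/def2-SVP; every other level is a single point on those geometries.

How high is the barrier at the geometry's own level? The calculation finds a 47.7 kcal/mol barrier in electronic energy above the separated molecules at B3LYP-D3(BJ)/def2-SVP in the gas phase.

What remains when the dispersion term is left out? You then have a 52.0 kcal/mol barrier in electronic energy above the separated molecules at B3LYP/def2-SVP//B3LYP-D3(BJ)/def2-SVP in the gas phase. Put as a difference, at B3LYP-D3(BJ)/def2-SVP, in electronic energy, the D3(BJ) dispersion term lowers the barrier, counted from the separated molecules, by 4.3 kcal/mol.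

And what does the third level say? Here the computed value is a 54.6 kcal/mol barrier in electronic energy above the separated molecules at ωB97M-V/def2-TZVP//B3LYP-D3(BJ)/def2-SVP in the gas phase. How does that stand against the geometry's own level? On the same geometries, in electronic energy in the gas phase, the change from B3LYP-D3(BJ)/def2-SVP to ωB97M-V/def2-TZVP//B3LYP-D3(BJ)/def2-SVP raises the barrier, counted from the separated molecules, by 6.9 kcal/mol.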